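Start, as always, by looking at what is drawn. One partner is `[CH:1]#[N+:8][CH2-:2]`: three heavy atoms in a row, with the positively charged N8 in the middle, a triple bond to C1 on one side and the negatively charged methylene carbon C2 on the other. The second partner is `CN(C)[CH:3]=[CH2:9]`: an alkene whose carbon C3 bears a dimethylamino group, while C9 is a plain methylene end with nothing but hydrogens on it. The product is `CN(C)[C@@H:3]1[CH2:2][N:8]=[CH:1][CH2:9]1`, a five-membered ring with one nitrogen in it.

What has to happen to get from the two partners to the ring? Two new bonds form, C1-C9 and C2-C3. So the carbon that carries the amino group is joined to the methylene carbon C2, and the unsubstituted alkene end is joined to C1. Inside the alkene, C9-C3 drops to a single bond. In the ring the dimethylamino group still sits on C3, which has become a stereocentre, and N8 keeps a double bond to C1.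

That leaves you with questions that the drawing does not settle. Do the two new bonds change together or one after the other? Where on the path does the transition state lie? How high is it, and where do the atoms stand at the end of the stretch?

Two conventions, and then we walk. For the bonds, bond orders are Wiberg bond orders in the IAO basis. For the energies, what follows is electronic energy at B3LYP-D3(BJ)/def2-SVP in the gas phase wherever nothing else is named, with each barrier counted from the complex of the two partners.

Take the sequence as the opening question. According to the calculation, along the path C1-C9 changes before C2-C3.

Now go to the top of the profile and look at both pairs of carbon atoms that are to be joined, at their distances and their bond orders side by side. In the computed path, at 24% of the stretch of the path in which the bonds change the electronic energy at B3LYP-D3(BJ)/def2-SVP in the gas phase is 11.0 kcal/mol above the complex of the two partners, with C1-C9 at 2.01 Å (bond order 0.45), C2-C3 at 3.15 Å (0.09). That point is the saddle point, so you have its place on the path and its height at once.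

How much does that height depend on the method? The geometry's own method yields an 11.0 kcal/mol barrier in electronic energy above the complex of the two partners at B3LYP-D3(BJ)/def2-SVP in the gas phase. A single-point energy on the same geometries yields a 15.9 kcal/mol barrier in electronic energy above the complex of the two partners at ωB97M-V/def2-TZVP//B3LYP-D3(BJ)/def2-SVP in the gas phase.

What remains to look at beyond the top? Keep your eye on the same two carbon pairs, and on the energy, at the product end of the stretch, where the ring is closing. There, at 100% of the stretch of the path in which the bonds change the electronic energy at B3LYP-D3(BJ)/def2-SVP in the gas phase is 44.9 kcal/mol below the complex of the two partners, with C1-C9 at 1.52 Å (bond order 1.00), C2-C3 at 1.82 Å (0.87).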